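`CC[C@@:4]1(C2CCCC2)[CH2:3][C:1](=O)[O:9]1>>CC[C:4](C1CCCC1)=[CH2:3].O=[C:1]=[O:9]`

`CC[C@@:4]1(C2OCCO2)[CH2:3][C:1](=O)[O:9]1>>CC[C:4](C1OCCO1)=[CH2:3].O=[C:1]=[O:9]`

Each of the two reactions drawn here, read from left to right, is a loss of carbon dioxide from a beta-lactone ([2+2] cycloreversion to an alkene).

The single change between the two structures is the group on C4, the ring carbon that also carries an ethyl group. In the cyclopentyl member this group is a saturated ring of five carbon atoms. In the 1,3-dioxolan-2-yl member it is a saturated five-membered ring of three carbons and two oxygens, and the carbon that links it to the lactone stands between the two oxygens. Each reactant contains a four-membered lactone ring of three carbons and one oxygen. Around this ring run C1, the carbonyl carbon; C3, a methylene carbon; C4; and O9, the ring oxygen, which is bonded to C1. Two bonds break in each reaction: C3-C1 and C4-O9. C3-C4 rises to a double bond, and O9-C1 rises to a double bond. The changed group sits directly on C4, an atom that loses its bond to O9, and it stays attached there. Each reaction gives carbon dioxide, which holds C1 and O9, and an alkene. In this alkene, C3 is a terminal methylene carbon, and C4 bears the ethyl group and the cyclopentyl or 1,3-dioxolan-2-yl group.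

Two barriers that lie 1.0 kcal/mol or less apart count as too close to call; the numbers compared are barriers at B3LYP-D3(BJ)/def2-SVP in the gas phase; both kinds of energy rest on the geometries computed at B3LYP-D3(BJ)/def2-SVP, and the harmonic frequencies are computed there too; the two barriers have the same kind of zero: the reactant at its lowest located minimum; for the free energies every molecule counts as an ideal gas at 1 atm and 298.15 K.

In electronic energy the barrier is 31.9 kcal/mol for the cyclopentyl member and 35.1 kcal/mol for the 1,3-dioxolan-2-yl member: the two lie 3.2 kcal/mol apart, and the cyclopentyl member has the lower barrier.

For the cyclopentyl member the barrier in free energy is 28.6 kcal/mol, for the 1,3-dioxolan-2-yl member it is 32.1 kcal/mol; between the two lies a gap of 3.5 kcal/mol, the cyclopentyl member being the lower.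

Between electronic energy and free energy the two barriers move by -3.3 kcal/mol (the cyclopentyl member) and -3.0 kcal/mol (the 1,3-dioxolan-2-yl member); the gap, the 1,3-dioxolan-2-yl member's barrier less the cyclopentyl member's, goes from +3.2 kcal/mol to +3.5 kcal/mol: a move of 0.3 kcal/mol.

Taking the counted pairs of the class together, 196 pairs of 106 reactions, the sizes of the moves have these medians: 3.1 kcal/mol for a barrier, 0.3 kcal/mol for a gap; for eight of ten gaps the move is 0.7 kcal/mol or less; the order that is called in electronic energy, in 151 pairs, stands in free energy in 142, is turned round in none and is too close to call in 9; the count takes in this pair too.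

Where a further pair of the class comes in, the gap in free energy is estimated as the gap in electronic energy, plus or minus 0.7 kcal/mol in eight cases of ten; a barrier by itself moves by 3.1 kcal/mol in the median, at least twice as far as a gap (0.3 kcal/mol); these numbers leave aside how near the harmonic treatment comes to the truth.

The gap of this pair moves by 0.3 kcal/mol, which lies within the 0.7 kcal/mol that covers eight cases of ten; the order of the two holds, with the cyclopentyl member the lower in electronic energy as in free energy.

How often such an estimate holds was counted on some computed cases of the class; for further cases it may hold less often.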